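The allyl member: `C=CC[N:9]=[N+:5]=[N-:7].N#C[C:3](C#N)=[CH2:2]>>C=CC[N:9]1[N:5]=[N:7][CH2:2][C:3]1(C#N)C#N`. The ethyl member: `CC[N:9]=[N+:5]=[N-:7].N#C[C:3](C#N)=[CH2:2]>>CC[N:9]1[N:5]=[N:7][CH2:2][C:3]1(C#N)C#N`.

The two reactions drawn here belong to one class: read from left to right, each is a 1,3-dipolar cycloaddition of an azide to an alkene.

The alkene is the same in the allyl member and the ethyl member: a carbon-carbon double bond, C3-C2, with two cyano groups on C3 and a methylene end at C2. The azide chain is the same too: three nitrogens in a row, N9, N5 and N7, with N9 carrying the substituent and N7 at the end of the chain. Two bonds form, the same two in each member: N9-C3 closes one side of the new ring and N7-C2 closes the other. C3-C2 drops to a single bond, and N9-N5 drops to a single bond as well. N5-N7 is drawn as a double bond on both sides of the arrow. No atom leaves either molecule. One thing is changed between the members, the group on N9: allyl in one, ethyl in the other. It sits directly on an atom that gains a bond, and in each member it is joined to N9 through a methylene carbon. The ethyl group is a saturated two-carbon chain; the allyl group has three carbons and ends in a carbon-carbon double bond, which is drawn untouched in the product. Each product is a five-membered ring, a triazoline, running N9, N5, N7, C2, C3, with the group still on N9 and both cyano groups on C3.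

One set of geometries, from B3LYP-D3(BJ)/def2-SVP, serves both levels; the zero of both barriers is the separated molecules; a gap is called only where it is larger than 1.0 kcal/mol; the kind of energy and the medium stay the same throughout: electronic energy, in the gas phase.

At B3LYP/def2-SVP, the allyl member has a barrier of 19.7 kcal/mol and the ethyl member one of 17.2 kcal/mol; between the two lies a gap of 2.5 kcal/mol, the ethyl member being the lower.

At B3LYP-D3(BJ)/def2-SVP the barrier is 11.5 kcal/mol for the allyl member and 9.8 kcal/mol for the ethyl member; the gap is 1.7 kcal/mol, and the lower barrier is the ethyl member's.

Going from B3LYP/def2-SVP to B3LYP-D3(BJ)/def2-SVP, the barrier of the allyl member moves by -8.2 kcal/mol, that of the ethyl member by -7.4 kcal/mol; the gap, the ethyl member's barrier less the allyl member's, goes from -2.5 kcal/mol to -1.7 kcal/mol: a move of 0.8 kcal/mol.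

For the 648 pairs counted in this class, which 640 reactions make up, a barrier's move has a median size of 7.5 kcal/mol, a gap's move one of 0.6 kcal/mol, and eight of ten gaps move by no more than 1.2 kcal/mol; counted over the 355 pairs whose gap is called at B3LYP/def2-SVP: the same order at B3LYP-D3(BJ)/def2-SVP in 294, the other order in 1, too close to call in 60; the count takes in this pair too.

Where a further pair of the class comes in, take the gap at B3LYP/def2-SVP as the estimate of the gap at B3LYP-D3(BJ)/def2-SVP, usually to within 1.2 kcal/mol; a single barrier is another matter: its median move, 7.5 kcal/mol, is at least twice the gap's, 0.6 kcal/mol; the 1.2 kcal/mol comes from the spread of the gaps' moves and says nothing of the error of either level.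

For this pair the gap's move is 0.8 kcal/mol: within the 1.2 kcal/mol that covers eight cases of ten; and the order stands: the lower barrier is the ethyl member's at B3LYP/def2-SVP and at B3LYP-D3(BJ)/def2-SVP.

How often such an estimate holds was counted on some computed cases of the class; for further cases it may hold less often.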